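`CS[C:6](=[S:5])[O:2][CH2:9][CH2:7]CC#N>>CS[C:6]([SH:5])=[O:2].N#CC[CH:7]=[CH2:9]`

`COC[CH2:7][CH2:9][O:2][C:6](SC)=[S:5]>>COC[CH:7]=[CH2:9].CS[C:6](=[O:2])[SH:5]`

The pair shown is made of two reactions of a single class: each time, from left to right as drawn, a Chugaev elimination.

Same in both members: one molecule on the left-hand side, two on the right. On the left, C6 carries a methylthio group, a double bond to S5 and a single bond to O2; O2 is bonded to the methylene carbon C9, and C9 to C7, which bears H7. On the right stand an alkene and a small sulfur compound, the same one for both members, in which C6 has a double bond to O2 and a single bond to S5, and S5 bears the former H7. The bond changes are shared too. H7-S5 forms. H7-C7 breaks, and C9-O2 breaks. C7-C9 rises to a double bond. O2-C6 rises to a double bond. C6-S5 drops to a single bond. One group differs, and it stands on C7: the cyanomethyl member has a cyanomethyl group there, the methoxymethyl member a methoxymethyl group. On the left-hand side this group sits directly on C7, an atom whose bonds change. On the right-hand side it sits on C7 again, now an alkene carbon. Its cyano group or methoxy oxygen hangs on the group's own methylene carbon, one atom out from C7.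

Lower means further towards the negative; at 1.0 kcal/mol or less apart, two reaction energies are too close to call; one definition serves both members: right-hand side less left-hand side, taken between the separate, relaxed molecules of the two sides; neither the kind of energy nor the level changes: each number is an electronic reaction energy at B3LYP-D3(BJ)/def2-SVP; reactants and products keep their gas-phase structures, and the solvent model is applied to these in a single-point calculation.

In the gas phase the reaction energy of the cyanomethyl member is 16.0 kcal/mol and that of the methoxymethyl member 17.5 kcal/mol: a difference of 1.5 kcal/mol, and the cyanomethyl member lies lower.

In a conductor-like polarizable continuum model of acetonitrile the cyanomethyl member shows a reaction energy of 15.6 kcal/mol, the methoxymethyl member one of 15.1 kcal/mol: too close to call, the difference being 0.5 kcal/mol.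

The difference, the methoxymethyl member's reaction energy less the cyanomethyl member's, is what a formal exchange would cost or give: the methoxymethyl member's reaction forwards together with the cyanomethyl member's backwards.

On going from the gas phase to the conductor-like model of acetonitrile the reaction energy of the cyanomethyl member shifts by -0.4 kcal/mol, the one of the methoxymethyl member by -2.4 kcal/mol; the difference reads +1.5 kcal/mol in the gas phase and -0.5 kcal/mol in the conductor-like model of acetonitrile and so changes by 2.0 kcal/mol.

For this class the count runs over 124 pairs, which draw on 141 reactions: signs aside, the median is 1.2 kcal/mol for a reaction energy's shift and 0.6 kcal/mol for a difference's change, and 1.2 kcal/mol bounds the change in eight pairs out of ten; a lower member is named in the gas phase in 96 pairs; in the conductor-like model of acetonitrile that member stays lower in 84, gives way in none, and the call is too close in 12; the pairs counted for the class include this pair.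

On a further pair from this class, the difference in the conductor-like model of acetonitrile can be put equal to the one in the gas phase, a rule that is off by 1.2 kcal/mol or less eight times out of ten; the ranking is kept in 84 of 96 ranked pairs; single reaction energies are shifted at least twice as much, 1.2 kcal/mol against 0.6 kcal/mol in the median; the 1.2 kcal/mol reflects how the differences scatter, not how accurate the continuum model is.

This pair's own difference changes by 2.0 kcal/mol between the two settings, outside the rule's 1.2 kcal/mol; in the gas phase the lower reaction energy belongs to the cyanomethyl member; in the conductor-like model of acetonitrile the call is too close.

How often such an estimate holds was counted on some computed cases of the class; for further cases it may hold less often.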